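Read from the drawing `CC(C)C[C:9]1=[CH:6][CH2:3][C:1](=[O:7])[CH2:5]1>>CC(C)C[C:9]([CH:6]=[CH2:3])=[CH2:5].[C-:1]#[O+:7]`, the ketone carbon C1 carries O7 and has the methylene carbons C3 and C5 as its two ring neighbours. The step drawn here, read from left to right, is a cheletropic loss of carbon monoxide from a cyclic ketone to a diene. Next to C3 stands C6, which bears a hydrogen; next to C5 stands C9, which bears the isobutyl group. C6 and C9 share the one double bond of the ring, which has five members. C3-C1 and C5-C1 break in this step, and these are the two bonds that tie C1 to the ring. The open chain that remains is the diene, in which C3-C6 rises to a double bond, C9-C5 rises to a double bond and C6-C9 drops to a single bond. C3 and C5 are the two methylene ends of that diene, and C9 is an inner carbon of it. C1 and O7 make up carbon monoxide: C1-O7 is drawn double in the ketone and triple in the product, with a formal negative charge on C1 and a formal positive charge on O7. As its zero a barrier has the reactant at its lowest located minimum; barriers are told in electronic energy, at B3LYP-D3(BJ)/def2-SVP; the geometries are those optimised in the gas phase, and a solvent model enters by single-point energies on them. In the gas phase this step's barrier is 54.4 kcal/mol; in a conductor-like polarizable continuum model of acetonitrile it is 56.7 kcal/mol: the change of medium shifts the barrier by +2.3 kcal/mol. Among the steps counted for the class, 453 in all, the median of the shifts is +1.9 kcal/mol, and +1.0 kcal/mol to +2.4 kcal/mol is the span of eight in ten; this step, itself counted, lies within that span. If a further step of this class is in question, the barrier in the gas phase plus 1.9 kcal/mol serves as the estimate of the one in the conductor-like model of acetonitrile; the margin that goes with the estimate is 0.9 kcal/mol, the span's greatest distance from the median; the margin speaks of the shift alone and leaves open whether the continuum model is right. For the step at hand, 54.4 kcal/mol plus 1.9 kcal/mol gives 56.3 kcal/mol; the calculation in the conductor-like model of acetonitrile gives 56.7 kcal/mol; the gap, 0.4 kcal/mol, lies inside the margin; without the 1.9 kcal/mol of the rule the gap is 2.3 kcal/mol.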